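What has to be made and broken in `C[CH:5](C)[S:7][S@:4](c1cccc(C(F)(F)F)c1)=[O:3]>>C[C:5](C)=[S:7].FC(F)(F)c1cccc([S:4][OH:3])c1`?

H5-O3 forms, while H5-C5 and S7-S4 break: those three bonds are the ones drawn as made and broken. As drawn, from left to right, this step is a syn elimination of a thiosulfinate over five centres, giving a thiocarbonyl compound and a sulfenic acid.

The reactant `C[CH:5](C)[S:7][S@@:4](=[O:3])c1cccc(C(F)(F)F)c1` is one molecule, and five of its atoms lie along a single chain: H5 on C5, C5 on S7, S7 on S4, S4 on O3. C5 carries two methyl groups besides H5 and S7, and H5 is the one hydrogen on that carbon. S4 has three neighbours as drawn: O3 through a double bond, S7, and a carbon of a benzene ring; that ring bears a trifluoromethyl group meta to S4. The reactant is drawn with a defined configuration at S4.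

The right side of the reaction holds two molecules. In the thiocarbonyl compound `C[C:5](C)=[S:7]`, C5-S7 rises to a double bond; the two methyl groups are the other neighbours of C5, and S7 stands at the end of the molecule, bonded to C5 alone. In the sulfenic acid `[OH:3][S:4]c1cccc(C(F)(F)F)c1`, O3 bears the former H5 and is singly bonded to S4, and S4 has two neighbours, O3 and the ring carbon, with no configuration drawn at it.

One level serves throughout, B3LYP-D3(BJ)/def2-SVP, and the energies are electronic; the structures are the gas-phase ones throughout, and a solvent model is laid on them in single-point calculations; every barrier is taken from the reactant at its lowest located minimum. This step's barrier is 16.7 kcal/mol in the gas phase and 17.6 kcal/mol in a conductor-like polarizable continuum model of acetonitrile, a shift of +0.9 kcal/mol with the change of medium. In the class as counted, 96 steps, the median of the shifts is +0.9 kcal/mol, and +0.1 kcal/mol to +1.5 kcal/mol is the span of eight in ten; this step is not one of the counted; it lies within that span. When a further step of the class is taken up, add 0.9 kcal/mol to the value in the gas phase, and the result estimates that step's barrier in the conductor-like model of acetonitrile, plus or minus 0.8 kcal/mol, the span's greatest distance from the median; that margin is on the change of medium alone; with 0.8 kcal/mol of margin on 0.9 kcal/mol, eight cases of ten share the sign of the shift, while its size runs from +0.1 kcal/mol to +1.5 kcal/mol: which way is settled, how far is not. Put to this step, the rule gives 16.7 kcal/mol plus 0.9 kcal/mol, or 17.6 kcal/mol: to the tenth the barrier computed in the conductor-like model of acetonitrile; the barrier in the gas phase, left as it is, lies 0.9 kcal/mol from the value computed in the conductor-like model of acetonitrile. A basis as small as def2-SVP describes oxidised sulfur poorly. On the same geometries the more reliable ωB97M-V/def2-TZVP gives this step a gas-phase barrier of 29.8 kcal/mol.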